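`c1cncc([C:8]2=[CH:7][CH:1]=[CH:6][C@H:4]2[SiH3:5])c1`

Two neighbouring carbons of a five-membered ring carry the substituents. C4 holds the silyl group and one hydrogen. C8, next to it, holds a pyridine ring and no hydrogen, and a double bond joins it to C7. C1 and C6 share the second double bond of the ring, and C6 is joined to C4. As drawn, the reaction is `c1cncc([C:8]2=[CH:7][CH:1]=[CH:6][C@H:4]2[SiH3:5])c1>>c1cncc([C@@:8]2([SiH3:5])[CH:4]=[CH:6][CH:1]=[CH:7]2)c1`.

As drawn, from left to right, this step is a [1,5]-sigmatropic shift of a silyl group around a cyclopentadiene ring.

The drawing fixes which bonds change. The Si5-C4 bond breaks and the Si5-C8 bond forms. The silyl group thus ends on C8 beside the pyridine ring, and C4 keeps its hydrogen. In the ring, C8-C7 drops to a single bond, and C1-C6 drops to a single bond as well. C4-C6 rises to a double bond, and C7-C1 rises to a double bond.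

The drawing leaves the energies open, and the passage of the silyl group from C4 to C8 has to be followed through the calculation. What follows is electronic energy at B3LYP-D3(BJ)/def2-SVP in the gas phase, with each barrier counted from the minimum at the reactant end of the path, wherever nothing else is named. By bond order is meant the Wiberg bond order in the IAO basis, by charge the IAO charge.

Si5 is bonded to C4 in the reactant, and C8 is the next ring atom along. What are the distances from Si5 to these two carbons at the opening of the stretch?

In the calculation, once 1% of the stretch of the path in which the bonds change lies behind, the electronic energy at B3LYP-D3(BJ)/def2-SVP in the gas phase has come to 3.4 kcal/mol above the minimum at the reactant end of the path; Si5-C8 measures 2.59 Å (bond order 0.06), Si5-C4 measures 1.94 Å (0.77).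

Between the two carbons the silyl group passes a saddle point. How high does it stand?

The calculation finds a barrier of 17.2 kcal/mol above the minimum at the reactant end of the path, in electronic energy at B3LYP-D3(BJ)/def2-SVP in the gas phase. Beside it stands a barrier of 14.6 kcal/mol above the minimum at the reactant end of the path, in electronic energy at ωB97M-V/def2-TZVP//B3LYP-D3(BJ)/def2-SVP in the gas phase.

Where on the path does that transition state lie?

The transition state lies at 55% of the stretch of the path in which the bonds change.

How does it rank between early and late?

Early or late is judged here by the bond orders: on average the two forming and breaking bonds have come 53% of their way at the transition state (early under 40%, late over 60%), which makes it central; the place on the way, in per cent of the stretch, is a second measure.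

The path runs in one stage. Si5 has C8 as its new partner on the far side of the saddle point. What are the lengths and bond orders of Si5-C8 and Si5-C4 at the close of the stretch?

Once 100% of the stretch of the path in which the bonds change lies behind, the electronic energy at B3LYP-D3(BJ)/def2-SVP in the gas phase has come to 8.8 kcal/mol above the minimum at the reactant end of the path; Si5-C8 measures 1.97 Å (bond order 0.71), Si5-C4 measures 2.56 Å (0.08). For the step as drawn, the calculation puts a reaction energy of 7.6 kcal/mol between the minima at the two ends of the path, in electronic energy at B3LYP-D3(BJ)/def2-SVP in the gas phase.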